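Exam question: what happens, bond by bond, when `[Cl:5][C:9][Cl:4]` meets `[CH:2]#[C:7]CC(=O)C(F)(F)F` on the way to `O=C(CC1=CC1(Cl)Cl)C(F)(F)F`, and where on that path does the transition state lie?

At the reactant end of the path stand two partners. One is the carbene, a single carbon atom, C9, that carries two chlorine atoms, Cl4 and Cl5, and nothing else. The other is a terminal alkyne. C2 carries the hydrogen atom, and C7 carries a methylene group. That methylene group leads on to a ketone carbonyl, and the far side of the carbonyl is a trifluoromethyl group. The step drawn here, read from left to right, is an addition of a singlet carbene to an alkyne (a cyclopropene forms).

Setting the two drawn ends side by side gives the list of changes. C9 has two neighbours on the left of the arrow and four on the right, and the two new neighbours are C2 and C7. Two bonds form, C9-C2 and C9-C7, and both end on the same atom. C2-C7 is drawn as a triple bond in the alkyne and as a double bond in the product. Each chlorine atom stays on C9 in the drawing. The hydrogen atom stays on C2, and the methylene group stays on C7. The carbonyl and the trifluoromethyl group take no part in any drawn change. The product holds a three-membered ring of carbon atoms, with one double bond and with both chlorine atoms on the remaining corner. C2 and C7 differ in what they carry.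

That leaves several questions open. How high is the barrier? Where along the path does the transition state lie? Do C9-C2 and C9-C7 change together, or one after the other? In how many stages does the change take place?

Two conventions come in here. The level is B3LYP-D3(BJ)/def2-SVP in the gas phase and the energies are given in electronic energy, unless something else is named; a barrier is counted from the complex of the two partners. By bond order is meant the Wiberg bond order in the IAO basis, by charge the IAO charge.

The atoms to watch are C9 and its two neighbours on the alkyne, and the two distances between them. For these three atoms, at 25% of the stretch of the path in which the bonds change the electronic energy at B3LYP-D3(BJ)/def2-SVP in the gas phase is 4.4 kcal/mol above the complex of the two partners, with C9-C2 at 2.63 Å (bond order 0.25), C9-C7 at 2.12 Å (0.29).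

Next to look at is the summit of the climb. The transition state lies at 28% of the stretch of the path in which the bonds change, and judged by how far the bond changes have come, the transition state is early. The climb comes out as a barrier of 4.5 kcal/mol in electronic energy above the complex of the two partners at B3LYP-D3(BJ)/def2-SVP in the gas phase. Beside it stands a barrier of 8.6 kcal/mol in electronic energy above the complex of the two partners at ωB97M-V/def2-TZVP//B3LYP-D3(BJ)/def2-SVP in the gas phase.

Now the two new bonds, each taken on its own: at what place on the path does each reach the middle of its change? C9-C7 is half changed at 36% of the stretch of the path in which the bonds change, and C9-C2 is half changed at 43% of that stretch. Along the path the bonds change in one stage.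

Back at C9 and its two neighbours, at 75% of the stretch of the path in which the bonds change the electronic energy at B3LYP-D3(BJ)/def2-SVP in the gas phase is 21.6 kcal/mol below the complex of the two partners, with C9-C2 at 2.08 Å (bond order 0.70), C9-C7 at 1.44 Å (1.07). The point at 75% of that stretch is not the path's end: its energy stands 43.1 kcal/mol above the minimum at the product end of the path. The step has a reaction energy in electronic energy between the minima at the two ends of the path at B3LYP-D3(BJ)/def2-SVP in the gas phase that comes to -64.7 kcal/mol.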